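Take the two molecules as you find them drawn, and look at the groups on and next to the atoms that react: `CC(=O)OC[C:5](=[C:9]=[O:1])[C:6](C)=[O:7].C[CH:4]=[O:10]>>CC(=O)OC[C:5]1=[C:6](C)[O:7][C@@H:4](C)[O:10][C:9]1=[O:1]`. The step drawn here, read from left to right, is a [4+2] cycloaddition of an alpha-oxoketene with a carbonyl compound to a 1,3-dioxin-4-one.

What do you have on the left? In `CC(=O)OC[C:5](=[C:9]=[O:1])[C:6](C)=[O:7]` the ketene unit is the row C5, C9, O1, with a double bond from C5 to C9 and another from C9 to O1. C5 carries two further groups. One is an acetoxymethyl group, and none of its atoms is among the labelled ones. The other is an acetyl group, whose carbonyl carbon is C6 and whose oxygen is O7, with a methyl group on C6. Read along the chain O7, C6, C5, C9 and you meet a double bond, a single bond and a double bond. And the partner? `C[CH:4]=[O:10]` is acetaldehyde: C4 bears a hydrogen and a methyl group and is double-bonded to O10.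

Which bonds change? Two bonds form, O7-C4 and C9-O10, one at each end of the chain. C4-O10 drops to a single bond. Inside the chain, O7-C6 drops to a single bond, C5-C9 drops to a single bond, and C6-C5 rises to a double bond.

What is new in the product, `CC(=O)OC[C:5]1=[C:6](C)[O:7][C@@H:4](C)[O:10][C:9]1=[O:1]`? It has a six-membered ring made of C5, C6, O7, C4, O10 and C9. C4 now bears both ring oxygens, O7 and O10, beside its hydrogen and methyl group, and it is drawn as a stereocentre. C9 is now the carbonyl carbon of a cyclic ester, with O1 as its carbonyl oxygen and O10 as its ring oxygen. The acetoxymethyl group stays on C5, and the methyl group stays on C6.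

Counted from the separated molecules: electronic energies, gas phase, geometries from B3LYP-D3(BJ)/def2-SVP throughout. This step's barrier reads 2.6 kcal/mol at B3LYP-D3(BJ)/def2-SVP and 7.1 kcal/mol at ωB97M-V/def2-TZVP, a move by +4.5 kcal/mol. Its class, 70 steps computed alike, has a median of +4.6 kcal/mol for that change, with eight of ten from +3.6 kcal/mol to +5.6 kcal/mol: this step lies inside that span. What to allow for on a next step of this class computed alike: 1.0 kcal/mol around the barrier at B3LYP-D3(BJ)/def2-SVP with the class's median added, as in eight of ten or more of these steps. For this step too the sum came within the allowance: 7.2 kcal/mol, 0.1 kcal/mol from its barrier at ωB97M-V/def2-TZVP; taken as it is, the barrier at B3LYP-D3(BJ)/def2-SVP misses that at ωB97M-V/def2-TZVP by 4.5 kcal/mol; this step is one of the 70 steps counted.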